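Question: how does the formyl hydrogen of `[H]/N=C(/C#N)OC=O` travel from carbon to oxygen, where on the path does the transition state lie, and how high is the barrier?

Start with the drawn structures. In `[H]/N=C(/C#N)O[CH:8]=[O:4]` the carbon C8 carries three neighbours: the hydrogen H8, the doubly bonded oxygen O4, and an ester oxygen. That ester oxygen links C8 to an imine carbon, which also bears a cyano group and the nitrogen with its own hydrogen. In the product `[H]/N=C(/C#N)[O+]=[C-:8][OH:4]` the former H8 sits on O4, and C8 is drawn with a negative formal charge next to a positively charged ester oxygen. So C8-H8 breaks and O4-H8 forms. The bond C8-O4 drops to a single bond, and the bond from C8 to the ester oxygen rises to a double bond. The three reacting atoms C8, H8 and O4 make up a ring of three atoms at the transition state. The imine and cyano part keeps all of its drawn bonds.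

What would one expect from these structures alone? The forecaster reasoned that a migrating hydrogen could get no help from a neighbouring group, so that the cost of stretching the bond from carbon to hydrogen should set a very high barrier. The forecaster judged that the product should lie high above the ester, so that the transition state would come late. The forecaster thought that the lone pair on oxygen would have to turn into position, so that the breaking of C8-H8 should run ahead of the making of O4-H8. The forecaster pictured a single continuous migration, with no intermediate expected.

Now the conventions for the numbers. For all energies, barriers are counted from the minimum at the reactant end of the path; unless something else is named they are given in electronic energy, in the gas phase, at B3LYP-D3(BJ)/def2-SVP. For the electronic descriptors, charges are IAO charges and bond orders are Wiberg bond orders in the IAO basis.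

Follow H8 along the path from the reactant end and look at its two distances, to C8 and to O4, at the summit of the energy. There, 32% into the stretch of the path in which the bonds change, the electronic energy at B3LYP-D3(BJ)/def2-SVP in the gas phase stands at 81.8 kcal/mol above the minimum at the reactant end of the path; O4-H8 is 1.23 Å long (bond order 0.32), C8-H8 is 1.25 Å long (0.52). As for the place of the summit, the transition state lies at 32% of the stretch of the path in which the bonds change. On that question, the blind forecast that the transition state would be late does not hold: judged by how far the bond changes have come, the transition state is early.

The height of the climb comes next. The calculation gives an 81.8 kcal/mol barrier in electronic energy above the minimum at the reactant end of the path at B3LYP-D3(BJ)/def2-SVP in the gas phase. On the same geometries the calculation gives a 79.3 kcal/mol barrier in electronic energy above the minimum at the reactant end of the path at ωB97M-V/def2-TZVP//B3LYP-D3(BJ)/def2-SVP in the gas phase. Against the path's own value, the blind forecast of 72.0 kcal/mol for the barrier in electronic energy above the minimum at the reactant end of the path at B3LYP-D3(BJ)/def2-SVP in the gas phase came out 9.8 kcal/mol too low.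

How do the two bonds to H8 share the change? According to the calculation, C8-H8 is half changed at 39% of the stretch of the path in which the bonds change, and O4-H8 is half changed at 44% of that stretch. On the sequence, the blind forecast that C8-H8 would change before O4-H8 along the path stays open: the calculation does not settle it.

Beyond the summit, look again at where H8 stands between its two partners on the product side of the path. The calculation shows that 74% into the stretch of the path in which the bonds change, the electronic energy at B3LYP-D3(BJ)/def2-SVP in the gas phase stands at 64.9 kcal/mol above the minimum at the reactant end of the path; O4-H8 is 1.01 Å long (bond order 0.68), C8-H8 is 1.46 Å long (0.13).

One question remains, the number of stages of the path: the blind forecast that the path would run in one stage holds: the path runs in one stage.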